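In `CCOC(=O)[C:4]#[N+:9][O-:1]`, the ester group sits directly on C4, and C4 is triple-bonded to N9, which carries the positive formal charge and the negatively charged O1. In `C[C:6]#[C:2]CC`, an ethyl group sits on C2 and a methyl group on C6. The reaction as drawn is `CCOC(=O)[C:4]#[N+:9][O-:1].CC[C:2]#[C:6]C>>CCOC(=O)[c:4]1[n:9][o:1][c:6](C)[c:2]1CC`. C4-C2 and O1-C6 are the new bonds, and they close a ring of five atoms: C4, N9, O1, C6 and C2. The ester, ethyl and methyl groups stay on C4, C2 and C6 in the product.

The step drawn here, read from left to right, is a 1,3-dipolar cycloaddition of a nitrile oxide to an alkyne.

How high is the barrier of this step, and what becomes of that number when the kind of energy, the level of theory or the medium changes? What follows is electronic energy at ωB97M-V/def2-TZVP on geometries from B3LYP-D3(BJ)/def2-SVP in the gas phase wherever nothing else is named, with each barrier counted from the separated molecules. The step faces a barrier of 14.9 kcal/mol in electronic energy above the separated molecules at ωB97M-V/def2-TZVP//B3LYP-D3(BJ)/def2-SVP in the gas phase.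

The next kind of energy brings a barrier of 15.4 kcal/mol in electronic energy with zero-point energy above the separated molecules at ωB97M-V/def2-TZVP//B3LYP-D3(BJ)/def2-SVP in the gas phase. Enthalpy gives a barrier of 15.0 kcal/mol in enthalpy above the separated molecules at ωB97M-V/def2-TZVP//B3LYP-D3(BJ)/def2-SVP in the gas phase. The free energy comes out as a barrier of 28.8 kcal/mol in free energy (harmonic, 1 atm) above the separated molecules at ωB97M-V/def2-TZVP//B3LYP-D3(BJ)/def2-SVP in the gas phase. In the treatment of low modes after Grimme, the entropy of each vibration lies between that of a harmonic oscillator and that of a free rotor, nearer the rotor the softer the vibration is, while zero-point energy and enthalpy stay harmonic. This treatment yields a barrier of 29.0 kcal/mol in free energy (low modes after Grimme, 1 atm) above the separated molecules at ωB97M-V/def2-TZVP//B3LYP-D3(BJ)/def2-SVP in the gas phase. The other standard state gives a barrier of 26.9 kcal/mol in free energy (harmonic, 1 M) above the separated molecules at ωB97M-V/def2-TZVP//B3LYP-D3(BJ)/def2-SVP in the gas phase. Joined with the low-mode treatment, it gives a barrier of 27.1 kcal/mol in free energy (low modes after Grimme, 1 M) above the separated molecules at ωB97M-V/def2-TZVP//B3LYP-D3(BJ)/def2-SVP in the gas phase.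

What happens when only the method for the energy changes? Keeping the structures of the saddle point and of the minima on both sides as B3LYP-D3(BJ)/def2-SVP gave them, the barrier in electronic energy above the separated molecules in the gas phase is 10.2 kcal/mol at B3LYP-D3(BJ)/def2-SVP, 8.1 kcal/mol at B3LYP-D3(BJ)/6-31G(d), 15.6 kcal/mol at M06-2X/6-311+G(d,p), 14.5 kcal/mol at ωB97X-D/def2-SVP and 14.9 kcal/mol at ωB97M-V/def2-TZVP. Set against B3LYP-D3(BJ)/def2-SVP, B3LYP-D3(BJ)/6-31G(d)//B3LYP-D3(BJ)/def2-SVP lowers the barrier, counted from the separated molecules, by 2.1 kcal/mol, both in electronic energy in the gas phase. In the other direction, set against B3LYP-D3(BJ)/def2-SVP, M06-2X/6-311+G(d,p)//B3LYP-D3(BJ)/def2-SVP raises the barrier, counted from the separated molecules, by 5.4 kcal/mol, both in electronic energy in the gas phase. Likewise, set against B3LYP-D3(BJ)/def2-SVP, ωB97X-D/def2-SVP//B3LYP-D3(BJ)/def2-SVP raises the barrier, counted from the separated molecules, by 4.3 kcal/mol, both in electronic energy in the gas phase.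

The medium is the last variation, with two solvents and two continuum models for each. For the first solvent, going from the gas phase to a conductor-like polarizable continuum model of toluene at B3LYP-D3(BJ)/def2-SVP, in electronic energy, raises the barrier, counted from the separated molecules, by 1.3 kcal/mol, and going from the gas phase to the SMD (solvation model based on density) continuum model of toluene at B3LYP-D3(BJ)/def2-SVP, in electronic energy, raises the barrier, counted from the separated molecules, by 2.6 kcal/mol. For the second, going from the gas phase to a conductor-like polarizable continuum model of acetonitrile at B3LYP-D3(BJ)/def2-SVP, in electronic energy, raises the barrier, counted from the separated molecules, by 2.4 kcal/mol, and going from the gas phase to the SMD (solvation model based on density) continuum model of acetonitrile at B3LYP-D3(BJ)/def2-SVP, in electronic energy, raises the barrier, counted from the separated molecules, by 3.1 kcal/mol.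

Where does the step lead? The step has a -72.9 kcal/mol reaction energy in electronic energy between the minima at the two ends of the path at B3LYP-D3(BJ)/def2-SVP in the gas phase. It also has a -79.2 kcal/mol reaction energy in electronic energy between the minima at the two ends of the path at ωB97M-V/def2-TZVP//B3LYP-D3(BJ)/def2-SVP in the gas phase.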